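`O=c1o[c:7](-c2ccccc2)[cH:5][cH:2][cH:1]1.C[C:4]#[CH:6]`

This step has two bonds to make, C1-C4 and C7-C6, in the reaction `O=c1o[c:7](-c2ccccc2)[cH:5][cH:2][cH:1]1.C[C:4]#[CH:6]>>C[C:4]1=[CH:6][C@:7]2(c3ccccc3)OC(=O)[C@H:1]1[CH:2]=[CH:5]2`. As drawn, from left to right, this step is a Diels-Alder reaction of a 2-pyrone with an alkyne. No bond has to break as drawn.

The ring of `O=c1[cH:1][cH:2][cH:5][c:7](-c2ccccc2)o1` has six atoms: one oxygen, the carbonyl carbon and four other carbons. Among these, C7 is bonded to the ring oxygen and carries the phenyl group, while C1 is bonded to the carbonyl carbon. C2 and C5 lie between C1 and C7 on the other side of the ring. In `[CH:6]#[C:4]C`, C4 carries the methyl group and C6 carries a hydrogen. The new bonds therefore join the methyl-bearing alkyne carbon to C1 and the hydrogen-bearing alkyne carbon to the phenyl-bearing C7.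

The drawing of `C[C:4]1=[CH:6][C@@:7]2(c3ccccc3)[CH:5]=[CH:2][C@@H:1]1C(=O)O2` shows what else changes. C2-C5 rises to a double bond, C1-C2 and C5-C7 each drop to a single bond, and the triple bond C4-C6 drops to a double bond. The carbonyl carbon and the ring oxygen stay bonded to each other and now span C1 and C7. A new ring runs through C1, C2, C5, C7, C6 and C4. In the drawn structure, C7 is bonded to the ring oxygen, C5, C6 and a phenyl carbon.

From the reactant end, the path can be followed through the atoms C1, C4, C6 and C7. What follows is electronic energy at B3LYP-D3(BJ)/def2-SVP in the gas phase wherever nothing else is named, with each barrier counted from the complex of the two partners. For C1-C4 and C7-C6, by bond order is meant the Wiberg bond order in the IAO basis. Along the path the bonds change in one stage.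

Near the start of the stretch, the pairs to read are C1 with C4 and C7 with C6. 1% into the stretch of the path in which the bonds change, the electronic energy at B3LYP-D3(BJ)/def2-SVP in the gas phase stands at 14.2 kcal/mol above the complex of the two partners; C1-C4 is 2.67 Å long (bond order 0.05), C7-C6 is 2.55 Å long (0.06).

How high is the barrier to closing C1-C4 and C7-C6? The calculation puts it at a barrier of 27.8 kcal/mol in electronic energy above the complex of the two partners at B3LYP-D3(BJ)/def2-SVP in the gas phase. Beside it stands a barrier of 29.0 kcal/mol in electronic energy above the complex of the two partners at ωB97M-V/def2-TZVP//B3LYP-D3(BJ)/def2-SVP in the gas phase.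

Where on the path does the transition state lie? The transition state lies at 42% of the stretch of the path in which the bonds change. How far have the two new bonds come there, measured by bond order? The two forming bonds have made 36% of their change in bond order at the transition state, on average: by that measure (under 40% early, over 60% late) it is early; where it lies on the way, in per cent of the stretch, is another measure.

The atoms to look at in the transition state are again C1, C4, C6 and C7. 42% into the stretch of the path in which the bonds change, the electronic energy at B3LYP-D3(BJ)/def2-SVP in the gas phase stands at 27.8 kcal/mol above the complex of the two partners; C1-C4 is 2.23 Å long (bond order 0.33), C7-C6 is 2.16 Å long (0.37). At 42% of that stretch the path is not yet at its end: the energy there lies 51.7 kcal/mol above the minimum at the product end of the path. The step has a reaction energy in electronic energy between the minima at the two ends of the path at B3LYP-D3(BJ)/def2-SVP in the gas phase that comes to -23.9 kcal/mol.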